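Let us start at the board with the drawing, `CC(C)C[CH2:2][C:6][O:7]C>>CC(C)C/[CH:2]=[CH:6]\[O:7]C`, and with what sits on the reacting atoms. On the left, C6 has two neighbours only: the methoxy group, attached through O7, and C2. C2 carries H2, a second hydrogen and the isobutyl group. On the right, C6 still holds the methoxy group and now holds the former H2 as well, and a double bond joins it to C2.

The step drawn here, read from left to right, is a 1,2-shift of hydrogen in a singlet carbene.

Setting the two sides against each other, we see that H2-C6 forms and H2-C2 breaks. C2-C6 rises to a double bond. O7-C6 is drawn single on both sides. That leaves us with several open questions. Where does H2 stand on its way between the two carbons? How far has each of its two bonds changed? What do C2-C6 and O7-C6 look like at the top of the path? Which carbon takes up electrons as the hydrogen crosses? And how high is the climb?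

We take the geometry to begin with. The calculation places H2 between the two carbons, with lengths of 1.31 Å for H2-C6 and 1.36 Å for H2-C2 at the transition state. For a yardstick, we have H2-C2 at 1.11 Å at the reactant end of the path and H2-C6 at 1.10 Å at the product end of the path.

To follow the bonds by their order, we note that the bond orders are of Wiberg's kind, in the IAO basis and the charges are IAO charges, at B3LYP-D3(BJ)/def2-SVP. H2-C6 has made 49% of its change in bond order at the transition state, and H2-C2 has made 53% of its change in bond order. The transition state is central. The path runs in one stage.

Now for the two heavy-atom bonds. The optimised structure has a bond order of 1.45 for C2-C6 at the transition state, and beside it a bond order of 1.14 for O7-C6.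

What about the charge on the two carbons? At the receiving carbon we find C6 with a charge of -0.06 e at the reactant end of the path and C6 with a charge of -0.15 e at the transition state. At the carbon that gives up the hydrogen we find C2 with a charge of -0.26 e at the reactant end of the path and C2 with a charge of -0.14 e at the transition state.

That brings us to the energy. Here energies are given in free energy (low modes after Grimme, 1 M) at ωB97M-V/def2-TZVP//B3LYP-D3(BJ)/def2-SVP in the gas phase, unless something else is named, and a barrier is counted from the reactant at its lowest located minimum. For the crossing, the calculation gives an 18.5 kcal/mol barrier in free energy (low modes after Grimme, 1 M) above the reactant at its lowest located minimum at ωB97M-V/def2-TZVP//B3LYP-D3(BJ)/def2-SVP in the gas phase. The calculated step ends with a -39.1 kcal/mol reaction energy in free energy (low modes after Grimme, 1 M) between the separate, relaxed molecules of the two sides at ωB97M-V/def2-TZVP//B3LYP-D3(BJ)/def2-SVP in the gas phase.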